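`COC(=O)[C:1](C)=[N+:5]=[N-:2].CC(C)[C:9]#[C:7]C`

Start with what you can read off the drawing. The diazo carbon C1 carries a methyl group and an ester group, while the alkyne has an isopropyl group on C9 and a methyl group on C7. Here is the step as drawn: `COC(=O)[C:1](C)=[N+:5]=[N-:2].CC(C)[C:9]#[C:7]C>>COC(=O)[C@@:1]1(C)[N:5]=[N:2][C:7](C)=[C:9]1C(C)C`. As drawn, from left to right, this step is a 1,3-dipolar cycloaddition of a diazo compound to an alkyne. Which bonds must form? Two bonds form, C1-C9 and N2-C7, and the product has a ring of five atoms.

How hard should this be? The forecaster reasoned that the ester group would make C1 a poorer nucleophile. The alkyl groups on the alkyne were expected to offer no strong polarization. The forecaster judged the pairing mismatched, and it expected that to raise the barrier. It reasoned that the isopropyl group arriving next to the methyl and ester groups on C1 would raise the barrier further. And where should the step end? The forecaster reasoned that turning the triple bond and the diazo unit into two new single bonds should be strongly downhill. It expected the quaternary C1 and the lost conjugation of the ester with the dipole to temper that release.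

Now to the numbers, with one convention settled: unless something else is named, barriers are counted from the separated molecules and given in electronic energy, in the gas phase, at ωB97M-V/def2-TZVP//B3LYP-D3(BJ)/def2-SVP. So how high is the barrier? The calculation finds a barrier that comes to 19.4 kcal/mol in electronic energy above the separated molecules at ωB97M-V/def2-TZVP//B3LYP-D3(BJ)/def2-SVP in the gas phase. The blind forecast of 24.5 kcal/mol for the barrier in electronic energy above the separated molecules at ωB97M-V/def2-TZVP//B3LYP-D3(BJ)/def2-SVP in the gas phase lies 5.1 kcal/mol over the calculated value.

But from where do you count? The two partners can also meet in a complex, and that minimum offers a barrier that comes to 26.1 kcal/mol in electronic energy above the complex of the two partners at ωB97M-V/def2-TZVP//B3LYP-D3(BJ)/def2-SVP in the gas phase. Counted from the complex of the two partners the barrier in electronic energy at B3LYP-D3(BJ)/def2-SVP in the gas phase is 9.1 kcal/mol higher than counted from the separated molecules. Keep basis-set superposition in mind: with a double-zeta basis, partners that sit close use each other's basis functions, so the complex and the saddle point both come out a few kcal/mol too low relative to the separated molecules.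

Next, keep the structures and swap the method. Level after level on the same structures (the saddle point and the minima on both sides, from B3LYP-D3(BJ)/def2-SVP), the barrier in electronic energy above the separated molecules in the gas phase reads 15.2 kcal/mol at B3LYP-D3(BJ)/def2-SVP, 18.1 kcal/mol at PBE0-D3(BJ)/def2-TZVP, 20.1 kcal/mol at ωB97X-D/6-311+G(d,p), 18.8 kcal/mol at ωB97X-D/def2-SVP and 19.4 kcal/mol at ωB97M-V/def2-TZVP. Take one pair of methods: in electronic energy in the gas phase, the change from B3LYP-D3(BJ)/def2-SVP to PBE0-D3(BJ)/def2-TZVP//B3LYP-D3(BJ)/def2-SVP raises the barrier, counted from the separated molecules, by 2.9 kcal/mol. A second pair: in electronic energy in the gas phase, the change from B3LYP-D3(BJ)/def2-SVP to ωB97X-D/def2-SVP//B3LYP-D3(BJ)/def2-SVP raises the barrier, counted from the separated molecules, by 3.6 kcal/mol. A third pair: in electronic energy in the gas phase, the change from B3LYP-D3(BJ)/def2-SVP to ωB97X-D/6-311+G(d,p)//B3LYP-D3(BJ)/def2-SVP raises the barrier, counted from the separated molecules, by 4.9 kcal/mol.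

Where does the step lead? The step delivers a reaction energy that comes to -49.0 kcal/mol in electronic energy between the separate, relaxed molecules of the two sides at ωB97M-V/def2-TZVP//B3LYP-D3(BJ)/def2-SVP in the gas phase. The path shows a reaction energy that comes to -41.9 kcal/mol in electronic energy between the minima at the two ends of the path at ωB97M-V/def2-TZVP//B3LYP-D3(BJ)/def2-SVP in the gas phase. It also shows a reaction energy that comes to -35.8 kcal/mol in electronic energy between the minima at the two ends of the path at B3LYP-D3(BJ)/def2-SVP in the gas phase. The blind forecast of -40.0 kcal/mol for the reaction energy in electronic energy between the separate, relaxed molecules of the two sides at ωB97M-V/def2-TZVP//B3LYP-D3(BJ)/def2-SVP in the gas phase lies 9.0 kcal/mol over the calculated value.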